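Question: how closely can the barrier of this step be estimated from its class alone, and how does that estimate compare with the calculation for the case itself?

Begin with the drawings. The reactant `C[c:1]1[n:3][nH][c:4](O)[c:6]1N` is a ring of five atoms: C1 carries a methyl group, C6 an amino group and C4 a hydroxyl group, and the ring is completed by N3 and the nitrogen that bears a hydrogen. In this ring C4 and N3 are both joined to that second nitrogen and have no bond to one another. The product `C[C:1]1=[C:6](N)[C:4]2(O)N[N:3]12` has that bond. One bond forms, C4-N3, and nothing breaks. With it a small ring of C4, N3 and the second nitrogen closes, fused along C4-N3 to a ring made of C1, C6, C4 and N3. The reacting atoms C4 and N3 form a ring of three atoms with the bridging nitrogen at the transition state. In the product drawing C6-C1 is a double bond, while C4-C6 and C1-N3 are single bonds.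

What marks out the class to which this step belongs, and over which reactions are its numbers counted?

The members of the class share this much: C4-N3 forms, and C4-C6 and C6-C1 and C1-N3 change their bond order, from one reactant molecule, in the RGD1 data set, computed anew at B3LYP-D3(BJ)/def2-SVP. Nothing else is shared by rule. The numbers of the class are counted over the 43 reactions of this class from the RGD1 data set that we have computed anew, each with a path of our own that joins its two ends.

Geometry comes ahead of energy. How long is the new bond at the saddle points counted there? The card offers a median C4-N3 length of 1.88 Å at the transition states of the class, and beside it a 90th-percentile C4-N3 length of 1.91 Å. What does that give for the present case? Here the class card's estimate of 1.88 Å for C4-N3 at the transition state, made without this reaction, came out exactly right. The optimised saddle point of this reaction has C4-N3 measuring 1.88 Å at the transition state. As for its place along the path, the saddle point is early.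

Now the energies, and with them a convention is needed: unless something else is named, an energy here is an electronic energy at ωB97M-V/def2-TZVP on geometries from B3LYP-D3(BJ)/def2-SVP in the gas phase, and a barrier is counted from the minimum at the reactant end of the path.

How high do barriers of the class lie? The anchor is a median barrier of the class of 95.5 kcal/mol in electronic energy above the minimum at the reactant end of the path. The spread around it is marked at one end by a 10th-percentile barrier of the class of 81.3 kcal/mol and at the other by a 90th-percentile barrier of the class of 104.3 kcal/mol. The median is a number counted over the set named above; it is not this reaction's barrier.

What follows for this reaction, with its own result set aside? In the comparison, the class card's estimate of 95.5 kcal/mol for the barrier in electronic energy above the minimum at the reactant end of the path at ωB97M-V/def2-TZVP//B3LYP-D3(BJ)/def2-SVP in the gas phase, made without this reaction, came out 0.2 kcal/mol too high. How reliable is such an estimate over the set as a whole? The count yields a mean absolute error of 6.6 kcal/mol for the card's own estimate of the barrier in electronic energy (the median of the other members), each member left out in turn.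

What does the closure cost between the two ends of the path? The card has a median reaction energy of the class of 72.7 kcal/mol in electronic energy. For the case itself, the two minima are separated by a reaction energy of 72.2 kcal/mol in electronic energy between the minima at the two ends of the path at ωB97M-V/def2-TZVP//B3LYP-D3(BJ)/def2-SVP in the gas phase. Finally, the climb from `Cc1n[nH]c(O)c1N` to its own saddle point comes out as a barrier of 95.3 kcal/mol in electronic energy above the minimum at the reactant end of the path at ωB97M-V/def2-TZVP//B3LYP-D3(BJ)/def2-SVP in the gas phase.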